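`Clc1ccc(C[S:4][O:9][CH2:5][C:8]#[CH:2])cc1`

The ring of atoms in which the bonds change has five members at the saddle point, S4, O9, C5, C8 and C2, and the reaction as drawn is `Clc1ccc(C[S:4][O:9][CH2:5][C:8]#[CH:2])cc1>>Clc1ccc(C[S@:4]([CH:2]=[C:8]=[CH2:5])=[O:9])cc1`. The step drawn here, read from left to right, is a [2,3]-sigmatropic rearrangement of a propargylic sulfenate to an allenyl sulfoxide.

What is the starting molecule? It is one open chain built on a sulfur atom, S4, which carries two single bonds: one to oxygen O9 and one to a methylene carbon. That methylene carbon stands on a benzene ring, and the ring bears chlorine para to it. The benzene ring holds none of the reacting atoms.

What lies beyond the oxygen? O9 is singly bonded to C5, a methylene carbon with two hydrogens. C5 is joined to C8, which is triply bonded to C2. C2 ends the chain and bears one hydrogen.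

Which reacting atom carries a group outside this chain? S4 alone does: the para-chlorobenzyl group. O9 and C8 carry nothing beyond their neighbours in the chain.

Which bonds are made and lost? C2-S4 forms, a new bond between the terminal carbon and sulfur. C5-O9 breaks, and oxygen parts from the methylene carbon. One bond forms and one breaks.

What becomes of the three bonds that stay in place? O9-S4 rises to a double bond, and sulfur now bears a doubly bonded oxygen, C2 and the para-chlorobenzyl group. C8-C5 rises to a double bond, which leaves C5 as a terminal methylene. C2-C8 drops from a triple to a double bond. C8 now stands between two double bonds, and C2, with its one hydrogen, ties this allenyl group to sulfur.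

What else does the drawing of the product add? It gives S4 a defined configuration.

Counted from the reactant at its lowest located minimum; in this class one molecule passes through the saddle point; all at B3LYP-D3(BJ)/def2-SVP in the gas phase, the geometries and harmonic frequencies too. The energy that vibrations keep at absolute zero, the zero-point energy, differs between starting point and saddle point: that difference is added. A correction of -1.5 kcal/mol leads from 21.2 kcal/mol in electronic energy to 19.7 kcal/mol with zero-point energy. In the 66 reactions counted for this class the median correction is -1.5 kcal/mol, four in five from -1.8 kcal/mol to -1.3 kcal/mol. For a further reaction of the class: its electronic barrier less 1.5 kcal/mol, margin 0.3 kcal/mol: enough in at least four of five counted reactions. For this reaction the median correction gives 19.7 kcal/mol, the computed barrier 19.7 kcal/mol: a gap of 0.0 kcal/mol, inside the margin.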